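Question: for the step `CC(=O)[c:2]1nc[cH:8][n:3][n:5]1.CC(=O)OCC[C:9]#[CH:4]>>CC(=O)OCC[c:9]1[cH:8]cn[c:2](C(C)=O)[cH:4]1.[N:3]#[N:5]`, how high is the barrier at each level of theory applied to one set of optimised structures, and how far does each value lie from that of the level used for the optimisation?

Two bonds must form, C2-C4 and C8-C9, and two must break, C2-N5 and N3-C8. N3 and N5 leave as dinitrogen, `N#N`. In `CC(=O)[c:2]1nc[cH:8][n:3][n:5]1`, C2 bears the acetyl group and C8 bears a hydrogen; these two atoms stand three ring bonds apart in either direction. In the alkyne `[CH:4]#[C:9]CCOC(C)=O`, C4 is the terminal carbon, and C9 carries the two-carbon chain that ends in the acetate ester. The product `CC(=O)OCCc1ccnc(C(C)=O)c1` has a six-membered ring with one nitrogen in it, and the acetyl group and the chain are both still attached. As drawn, from left to right, this step is a Diels-Alder reaction of a triazine or pyridazine with an alkyne in which dinitrogen leaves in the same kinetic step. From the saddle point the path followed at this level leads down to the aromatic ring and dinitrogen and passes the bicyclic adduct's geometry without stopping at a minimum.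

The saddle point and the minima on both sides were optimised at B3LYP-D3(BJ)/def2-SVP, and every other level is a single point on those geometries. What, then, is the height of the saddle point, and what does each single point make of it? In what comes, energies are given in electronic energy at B3LYP-D3(BJ)/def2-SVP in the gas phase and a barrier is counted from the separated molecules, unless something else is named. The optimisation level itself gives a 16.7 kcal/mol barrier above the separated molecules, in electronic energy at B3LYP-D3(BJ)/def2-SVP in the gas phase.

What does a change of basis set alone give, with B3LYP-D3(BJ)/6-31G(d)? This single point yields a 15.9 kcal/mol barrier above the separated molecules, in electronic energy at B3LYP-D3(BJ)/6-31G(d)//B3LYP-D3(BJ)/def2-SVP in the gas phase. And ωB97X-D/def2-SVP, on the basis set of the optimisation? Here the saddle point stands at a 20.5 kcal/mol barrier above the separated molecules, in electronic energy at ωB97X-D/def2-SVP//B3LYP-D3(BJ)/def2-SVP in the gas phase. What of ωB97X-D/6-311+G(d,p)? The calculation has a 22.8 kcal/mol barrier above the separated molecules, in electronic energy at ωB97X-D/6-311+G(d,p)//B3LYP-D3(BJ)/def2-SVP in the gas phase. The series closes with ωB97M-V/def2-TZVP. For these structures it brings a 21.5 kcal/mol barrier above the separated molecules, in electronic energy at ωB97M-V/def2-TZVP//B3LYP-D3(BJ)/def2-SVP in the gas phase.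

Now the reaction energies, in the same order of levels. The optimisation level has a reaction energy of -107.5 kcal/mol between the separate, relaxed molecules of the two sides, in electronic energy at B3LYP-D3(BJ)/def2-SVP in the gas phase. The next single point has a reaction energy of -107.5 kcal/mol between the separate, relaxed molecules of the two sides, in electronic energy at B3LYP-D3(BJ)/6-31G(d)//B3LYP-D3(BJ)/def2-SVP in the gas phase. The third entry is a reaction energy of -109.0 kcal/mol between the separate, relaxed molecules of the two sides, in electronic energy at ωB97X-D/def2-SVP//B3LYP-D3(BJ)/def2-SVP in the gas phase. Then comes a reaction energy of -107.4 kcal/mol between the separate, relaxed molecules of the two sides, in electronic energy at ωB97X-D/6-311+G(d,p)//B3LYP-D3(BJ)/def2-SVP in the gas phase. The series ends with a reaction energy of -107.7 kcal/mol between the separate, relaxed molecules of the two sides, in electronic energy at ωB97M-V/def2-TZVP//B3LYP-D3(BJ)/def2-SVP in the gas phase.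

How far, then, does each barrier lie from the value at the optimisation level? The order of levels stays as it was. Set against B3LYP-D3(BJ)/def2-SVP, B3LYP-D3(BJ)/6-31G(d)//B3LYP-D3(BJ)/def2-SVP moves the barrier, counted from the separated molecules, by 0.8 kcal/mol: the two values count as about the same; both barriers are in electronic energy in the gas phase. Next in the series, set against B3LYP-D3(BJ)/def2-SVP, ωB97X-D/def2-SVP//B3LYP-D3(BJ)/def2-SVP raises the barrier, counted from the separated molecules, by 3.8 kcal/mol; both barriers are in electronic energy in the gas phase. Then, set against B3LYP-D3(BJ)/def2-SVP, ωB97X-D/6-311+G(d,p)//B3LYP-D3(BJ)/def2-SVP raises the barrier, counted from the separated molecules, by 6.1 kcal/mol; both barriers are in electronic energy in the gas phase. Finally, set against B3LYP-D3(BJ)/def2-SVP, ωB97M-V/def2-TZVP//B3LYP-D3(BJ)/def2-SVP raises the barrier, counted from the separated molecules, by 4.8 kcal/mol; both barriers are in electronic energy in the gas phase.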